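Reading `N#C[C:6]1=[CH:4]C[CH:9]=[CH:7]1.C[C:8](C1CC1)=[S:1]>>C[C@:8]1(C2CC2)[C@H:9]2C[C@H:4]([C:6](C#N)=[CH:7]2)[S:1]1` from left to right, I count two bonds to make: C9-C8 and C4-S1. In the thiocarbonyl compound, C8 carries a methyl group and a cyclopropyl group, and C8-S1 drops to a single bond. In the five-membered ring, C6-C4 drops to a single bond, C9-C7 drops to a single bond, and C7-C6 rises to a double bond. The cyano group stays on C6. The step drawn here, read from left to right, is a hetero-Diels-Alder reaction of a diene with a thiocarbonyl compound.

The saddle point and the minima on both sides were optimised at B3LYP-D3(BJ)/def2-SVP, and every other level here is a single point on those geometries. At the saddle point the reacting atoms form a ring of six atoms, in the exo shape. How high is the barrier, what does the step release, and how do those two numbers read at each level I pick?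

The level is B3LYP-D3(BJ)/def2-SVP in the gas phase, the energies are given in electronic energy and a barrier is counted from the separated molecules, unless something else is named. That is my starting point: the step has a barrier of 6.3 kcal/mol at B3LYP-D3(BJ)/def2-SVP in the gas phase, in electronic energy, above the separated molecules. On the product side, the calculation gives a reaction energy of -22.4 kcal/mol at B3LYP-D3(BJ)/def2-SVP in the gas phase, in electronic energy, between the separate, relaxed molecules of the two sides.

What does the dispersion term do to the barrier? With it taken off, the step shows a barrier of 18.1 kcal/mol at B3LYP/def2-SVP//B3LYP-D3(BJ)/def2-SVP in the gas phase, in electronic energy, above the separated molecules. Beside that stands a reaction energy of -10.7 kcal/mol at B3LYP/def2-SVP//B3LYP-D3(BJ)/def2-SVP in the gas phase, in electronic energy, between the separate, relaxed molecules of the two sides. At B3LYP-D3(BJ)/def2-SVP, in electronic energy, the D3(BJ) dispersion term lowers the barrier, counted from the separated molecules, by 11.8 kcal/mol.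

Now comes another functional and another basis set in one move. This change brings a barrier of 11.6 kcal/mol at M06-2X/def2-TZVP//B3LYP-D3(BJ)/def2-SVP in the gas phase, in electronic energy, above the separated molecules. Its companion is a reaction energy of -22.0 kcal/mol at M06-2X/def2-TZVP//B3LYP-D3(BJ)/def2-SVP in the gas phase, in electronic energy, between the separate, relaxed molecules of the two sides. Going from B3LYP-D3(BJ)/def2-SVP to M06-2X/def2-TZVP//B3LYP-D3(BJ)/def2-SVP, in electronic energy in the gas phase, raises the barrier, counted from the separated molecules, by 5.3 kcal/mol.

A third functional comes next, starting on the basis set that the geometries were optimised with. The step then has a barrier of 4.0 kcal/mol at PBE0-D3(BJ)/def2-SVP//B3LYP-D3(BJ)/def2-SVP in the gas phase, in electronic energy, above the separated molecules. Paired with it is a reaction energy of -31.3 kcal/mol at PBE0-D3(BJ)/def2-SVP//B3LYP-D3(BJ)/def2-SVP in the gas phase, in electronic energy, between the separate, relaxed molecules of the two sides. Going from B3LYP-D3(BJ)/def2-SVP to PBE0-D3(BJ)/def2-SVP//B3LYP-D3(BJ)/def2-SVP, in electronic energy in the gas phase, lowers the barrier, counted from the separated molecules, by 2.3 kcal/mol.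

The last change is to the basis set alone. The calculation now gives a barrier of 7.3 kcal/mol at PBE0-D3(BJ)/def2-TZVP//B3LYP-D3(BJ)/def2-SVP in the gas phase, in electronic energy, above the separated molecules. Its partner is a reaction energy of -26.7 kcal/mol at PBE0-D3(BJ)/def2-TZVP//B3LYP-D3(BJ)/def2-SVP in the gas phase, in electronic energy, between the separate, relaxed molecules of the two sides.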